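Let us begin with the ring of atoms in which the bonds change, and to see it we draw the reaction on the board: `CC[CH:1]=[N+:8]=[N-:4].C[C:6](C(=O)C(F)(F)F)=[CH2:9]>>CC[C@@H:1]1[N:8]=[N:4][CH2:9][C@:6]1(C)C(=O)C(F)(F)F`. The step drawn here, read from left to right, is a 1,3-dipolar cycloaddition of a diazo compound to an alkene. On the left, C1 is the carbon of the diazo compound: it bears an ethyl group and a hydrogen, and it is joined to N8, which is joined to the terminal N4. In the alkene, C6 carries a methyl group and a carbonyl group whose carbon bears a trifluoromethyl group, and C9 is a methylene end. At the saddle point the reacting atoms C1, N8, N4, C9 and C6 form a ring of five atoms. Two bonds form in that ring, C1-C6 and N4-C9. C1-N8 drops to a single bond and C6-C9 drops to a single bond. The saddle point is s-trans: the non-reacting carbonyl group on C6 has its oxygen on the side of its bond to C6 away from the double bond C6-C9.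

The structures leave some things open. How high does the saddle point stand above the separated molecules, and how much energy does the whole step give up? How far do those numbers differ from one level to another?

We have the saddle point and the minima on both sides as optimised at B3LYP-D3(BJ)/def2-SVP, and every other level we take up is a single point on those geometries. The setting, unless another is named: electronic energy, B3LYP-D3(BJ)/def2-SVP, the gas phase, with a barrier measured from the separated molecules. Our reference on the board is a 4.4 kcal/mol barrier in electronic energy above the separated molecules at B3LYP-D3(BJ)/def2-SVP in the gas phase. For the whole step we write beside it a reaction energy of -31.8 kcal/mol in electronic energy between the separate, relaxed molecules of the two sides at B3LYP-D3(BJ)/def2-SVP in the gas phase.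

Now the single points. We take them one basis set after the other, two levels to each.

The first of these carries a 12.5 kcal/mol barrier in electronic energy above the separated molecules at B3LYP/6-31G(d)//B3LYP-D3(BJ)/def2-SVP in the gas phase. For the whole step we note a reaction energy of -25.5 kcal/mol in electronic energy between the separate, relaxed molecules of the two sides at B3LYP/6-31G(d)//B3LYP-D3(BJ)/def2-SVP in the gas phase. Going from B3LYP-D3(BJ)/def2-SVP to B3LYP/6-31G(d)//B3LYP-D3(BJ)/def2-SVP, in electronic energy in the gas phase, raises the barrier, counted from the separated molecules, by 8.1 kcal/mol.

What stands in the next column? We write down a 5.4 kcal/mol barrier in electronic energy above the separated molecules at M06-2X/6-31G(d)//B3LYP-D3(BJ)/def2-SVP in the gas phase. The whole step carries a reaction energy of -41.2 kcal/mol in electronic energy between the separate, relaxed molecules of the two sides at M06-2X/6-31G(d)//B3LYP-D3(BJ)/def2-SVP in the gas phase. Going from B3LYP-D3(BJ)/def2-SVP to M06-2X/6-31G(d)//B3LYP-D3(BJ)/def2-SVP, in electronic energy in the gas phase, moves the barrier, counted from the separated molecules, by 1.0 kcal/mol: the two values count as about the same.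

We turn to the other basis set. The calculation offers an 11.3 kcal/mol barrier in electronic energy above the separated molecules at ωB97X-D/def2-TZVP//B3LYP-D3(BJ)/def2-SVP in the gas phase. Beside it we place a reaction energy of -34.1 kcal/mol in electronic energy between the separate, relaxed molecules of the two sides at ωB97X-D/def2-TZVP//B3LYP-D3(BJ)/def2-SVP in the gas phase. Going from B3LYP-D3(BJ)/def2-SVP to ωB97X-D/def2-TZVP//B3LYP-D3(BJ)/def2-SVP, in electronic energy in the gas phase, raises the barrier, counted from the separated molecules, by 6.9 kcal/mol.

One column remains. It holds an 8.9 kcal/mol barrier in electronic energy above the separated molecules at ωB97M-V/def2-TZVP//B3LYP-D3(BJ)/def2-SVP in the gas phase. Under it we write a reaction energy of -37.4 kcal/mol in electronic energy between the separate, relaxed molecules of the two sides at ωB97M-V/def2-TZVP//B3LYP-D3(BJ)/def2-SVP in the gas phase. Going from B3LYP-D3(BJ)/def2-SVP to ωB97M-V/def2-TZVP//B3LYP-D3(BJ)/def2-SVP, in electronic energy in the gas phase, raises the barrier, counted from the separated molecules, by 4.5 kcal/mol.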